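Four bonds change in `C[O:5][CH:3](C)[C:8](N)(O)[CH2:9]N>>C[O:5][C:8](N)(O)[CH:3](C)[CH2:9]N`: C3-C9 and C8-O5 form, and C8-C9 and C3-O5 break. In this step a carbon-carbon bond forms, a carbon-oxygen bond forms, a carbon-carbon bond breaks and a carbon-oxygen bond breaks; the steps of its class, steps that start from one molecule, taken from two public data sets and computed anew, all share this pattern of bonds between the same elements. Membership goes by the changing bonds and by which of them share an atom, not by what else the molecule bears; the largest member has 10 non-hydrogen atoms. The reactant `C[O:5][CH:3](C)[C:8](N)(O)[CH2:9]N` is an open chain with no ring. C3 bears one hydrogen, a methyl group and the oxygen O5, and it is bonded to C8. O5 links C3 to a methyl group, which makes it the oxygen of a methoxy group. C8 carries no hydrogen: its four neighbours are C3, C9, an amino group and a hydroxyl group. C9 is a methylene carbon with an amino group of its own. At the saddle point the reacting atoms C3, O5, C8 and C9 form a ring of four atoms. The product `C[O:5][C:8](N)(O)[CH:3](C)[CH2:9]N` is again an open chain. The new bond C8-O5 places the methoxy group on C8, which now holds three heteroatoms: the amino nitrogen, the hydroxyl oxygen and O5. The new bond C3-C9 gives C3 the methylene carbon with its amino group, and C3 now bears that carbon, its hydrogen, its methyl group and C8. Barriers from the minimum at the reactant end of the path, in electronic energy, in the gas phase, on geometries optimised at B3LYP-D3(BJ)/def2-SVP. The barrier of this step: 77.1 kcal/mol at B3LYP/def2-SVP; 76.5 kcal/mol at B3LYP-D3(BJ)/def2-SVP; the move, -0.6 kcal/mol. Eight of ten of the 95 steps of its class computed alike show a move between -1.2 kcal/mol and 0.0 kcal/mol, with a median of -0.6 kcal/mol: this step lies inside that span. The barrier at B3LYP-D3(BJ)/def2-SVP of a next step computed alike is estimated by its barrier at B3LYP/def2-SVP with the class's median added, give or take 0.6 kcal/mol: of the steps counted, eight of ten or more bear that out. Taken as it is, this step's barrier at B3LYP/def2-SVP misses the one at B3LYP-D3(BJ)/def2-SVP by 0.6 kcal/mol; once the median is added the distance is 0.0 kcal/mol (the sum: 76.5 kcal/mol): within the allowance. The 95 steps counted include this step. On the same geometries the more reliable ωB97M-V/def2-TZVP gives this step a barrier of 86.3 kcal/mol.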